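Bonds to make and break across `FC(F)(F)O[B:3](OC(F)(F)F)[CH:6]1[CH:4]=[CH:8][CH:7]=[CH:5]1>>FC(F)(F)O[B:3](OC(F)(F)F)[CH:4]1[CH:6]=[CH:5][CH:7]=[CH:8]1`: B3-C4 forms, B3-C6 breaks. As drawn, from left to right, this step is a [1,5]-sigmatropic shift of a boryl group around a cyclopentadiene ring. The molecules on the two sides of this step are the same, though atoms have changed places: the step is degenerate.

Start with the left side. It is a five-membered carbon ring carrying one boron substituent. The boron, B3, holds three single bonds: two go to oxygen atoms, each oxygen capped by a trifluoromethyl group, and the third goes to ring carbon C6. B3 carries no formal charge. C6 is the one ring carbon with four single bonds: it bears B3, a hydrogen, and the ring neighbours C4 and C5. The other ring atoms run C4, C8, C7, C5, each with one hydrogen. The drawing puts double bonds at C4-C8 and C7-C5, joined through the single bond C8-C7. C4 is a doubly bonded ring carbon directly beside the carbon that holds boron, and this neighbour is where B3 ends up.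

On the right side, C4 has four single bonds: to B3, to a hydrogen, and to its ring neighbours C6 and C8. C6 now bears a hydrogen as its one substituent. C6-C5 rises to a double bond and C8-C7 rises to a double bond, while C4-C8 drops to a single bond and C7-C5 drops to a single bond.

Geometries from B3LYP-D3(BJ)/def2-SVP; on them electronic energies in the gas phase, barriers from the reactant at its lowest located minimum. Between B3LYP/def2-SVP and B3LYP-D3(BJ)/def2-SVP this step's barrier moves by -0.7 kcal/mol: from 10.6 kcal/mol to 9.9 kcal/mol. The median move among 92 steps of its class computed alike is +0.1 kcal/mol; eight of ten moves range from -0.9 kcal/mol to +0.8 kcal/mol: this step lies inside that span. The class's median move, +0.1 kcal/mol, is slight, and the allowance is what counts; for a next step computed alike expect the barrier at B3LYP-D3(BJ)/def2-SVP within 1.0 kcal/mol of its barrier at B3LYP/def2-SVP plus the class's median: in eight of ten cases or more a counted step stayed within the allowance. Before anything is added, this step's two barriers stand 0.7 kcal/mol apart; after the median is added the sum, 10.7 kcal/mol, stands 0.8 kcal/mol away, within the allowance; for this one step adding the median widens the miss. None of the 92 steps counted is this step.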